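`Fc1cc[n:9][c:4]([N:5]=[N+:7]=[N-:1])c1`

Start with the ring carbon C4 of the starting material, `[N-:1]=[N+:7]=[N:5][c:4]1cc(F)cc[n:9]1`, a pyridine ring with two groups on it. C4 carries the azide group and stands directly beside the ring nitrogen N9, which carries no group at all. The azide is a chain of three nitrogens: N5 sits on C4, N7 is the middle atom, and N1 is the end of the chain. As drawn, N7 has a formal plus charge and N1 a formal minus charge. On its other side, C4 has a ring carbon with a hydrogen on it as its neighbour. The next atom along is the ring carbon that holds the fluorine, and that carbon stands opposite N9. The fluorine is the one other group on the ring.

With labels on the reacting atoms, the whole step is `Fc1cc[n:9][c:4]([N:5]=[N+:7]=[N-:1])c1>>Fc1cc[n:9]2[n:1][n:7][n:5][c:4]2c1`. It takes place inside one molecule, and product and starting material contain the same atoms. The end of the azide chain turns back onto the ring: N9-N1 forms, and C4-N5 gains double-bond character.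

The product, `Fc1cc[n:9]2[n:1][n:7][n:5][c:4]2c1`, is a pair of fused rings, one six-membered and one five-membered. The five-membered ring holds four nitrogens and one carbon, and the formal charges of the azide are gone from the drawing. Going round this new ring, N9 is joined to N1, N1 to N7, N7 to N5, N5 to C4, and C4 back to N9. N9 and C4 are the two atoms that both rings share. The fluorine stays on its carbon in the six-membered ring, and that carbon still stands one ring carbon away from C4.

This reaction's class has a card, which rests on 57 reactions of our own computing; each is, as drawn, an azide-tetrazole ring closure, and has a path that joins its two ends; all of them start from a 2-azidopyridine with a group at position 4. At ωB97M-V/def2-TZVP//B3LYP-D3(BJ)/def2-SVP in the gas phase, all energies are electronic; a barrier counts from the minimum at the reactant end of the path. Eight of ten barriers of the card lie between 19.7 kcal/mol and 20.4 kcal/mol; the median is 20.1 kcal/mol. With each member left out in turn, the median of the others misses its barrier by 0.2 kcal/mol on the mean and comes within two kcal/mol for 100% of them. For this reaction the estimate, the median of the other members, is 20.1 kcal/mol. The barrier from the calculation itself is 20.4 kcal/mol. That lies at the upper edge of the span of the card's middle eight tenths. The estimate missed by 0.3 kcal/mol, too low; that is about as large as the card's mean error of 0.2 kcal/mol. At the saddle point, for N9-N1 eight of ten of the card's reactions have 1.97 Å to 1.99 Å, the card estimates 1.98 Å, and the calculation gives 1.97 Å. Judged by how far the bond changes have come, the transition state is early.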